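At the reactant end of the path, every bond stands as drawn on the left of `Clc1ccc([CH:9]=[N+:2]=[N-:5])cc1.CS[C:8]#[C:3]C>>CS[C:8]1=[C:3](C)[N:5]=[N:2][C@H:9]1c1ccc(Cl)cc1`. As drawn, from left to right, this step is a 1,3-dipolar cycloaddition of a diazo compound to an alkyne. On the left, C9 carries a hydrogen and the chlorophenyl ring and is doubly bonded to N2. N2 bears the formal positive charge and is doubly bonded to the terminal N5, which bears the formal negative charge. In the alkyne, C8 and C3 are joined by a triple bond; C8 carries the sulfur with its methyl group, and C3 carries a methyl group of its own. On the right, both formal charges are gone. The product holds a ring of five atoms. C9-C8 forms and N5-C3 forms, and these two new bonds close that ring, which runs C9, N2, N5, C3, C8 and back to C9. Each new bond joins one end of the diazo unit to one alkyne carbon: C9 goes to C8, the carbon with the sulfur, and N5 goes to C3, the carbon with the methyl group. As drawn, C9-N2 drops to a single bond and C8-C3 goes from a triple bond to a double bond. No bond is drawn as breaking, and every atom of the two reactants appears in the product. The chlorophenyl ring stays on C9, the sulfur stays on C8 and the methyl group stays on C3.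

Unless something else is named, an energy here is an electronic energy at B3LYP-D3(BJ)/def2-SVP in the gas phase and a barrier is counted from the complex of the two partners. The charges are IAO charges and the bond orders are of Wiberg's kind, in the IAO basis. How far apart do C9 and C8, and N5 and C3, stand at the opening of the stretch, and what energy does that point carry? The point at 4% of the stretch of the path in which the bonds change has an electronic energy at B3LYP-D3(BJ)/def2-SVP in the gas phase of 12.4 kcal/mol above the complex of the two partners, with 2.61 Å for C9-C8 (bond order 0.06), 2.55 Å for N5-C3 (0.07).

Where on the path does the transition state lie? The transition state is reached at 33% of the stretch of the path in which the bonds change. How high is the barrier there? The calculation finds a barrier that comes to 18.8 kcal/mol in electronic energy above the complex of the two partners at B3LYP-D3(BJ)/def2-SVP in the gas phase. Beside it stands a barrier that comes to 20.5 kcal/mol in electronic energy above the complex of the two partners at ωB97M-V/def2-TZVP//B3LYP-D3(BJ)/def2-SVP in the gas phase. How far have the two forming bonds come at the transition state? The two forming bonds have made 26% of their change in bond order at the transition state, on average: by that measure (under 40% early, over 60% late) it is early; where it lies on the way, in per cent of the stretch, is another measure. The path runs in one stage.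

What do C9-C8 and N5-C3 look like further along the stretch? The point at 49% of the stretch of the path in which the bonds change has an electronic energy at B3LYP-D3(BJ)/def2-SVP in the gas phase of 15.0 kcal/mol above the complex of the two partners, with 2.11 Å for C9-C8 (bond order 0.49), 2.07 Å for N5-C3 (0.48). The path goes on beyond the point at 49% of that stretch: the energy there is still 57.0 kcal/mol above the minimum at the product end of the path. For the step as a whole, the calculation gives a reaction energy of -42.0 kcal/mol in electronic energy between the minima at the two ends of the path at B3LYP-D3(BJ)/def2-SVP in the gas phase.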